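A: One starting structure, `CC(C)CC[C]Cl`, and two products: `CC(C)C/C=C/Cl` on the E-alkene path and `CC(C)C/C=C\Cl` on the Z-alkene path.

B: Do they differ in which bonds are made and broken?

A: Those are identical. Here is the E-alkene path with its labels, `CC(C)C[CH2:8][C:4]Cl>>CC(C)C/[CH:8]=[CH:4]/Cl`, and here the Z-alkene path, `CC(C)C[CH2:8][C:4]Cl>>CC(C)C/[CH:8]=[CH:4]\Cl`.

B: Walk me through the atoms.

A: C4 carries the chlorine and has two neighbours in the reactant, C8 and that chlorine. C8 is a methylene carbon joined to C4 and to the rest of the chain, and H8 is one of its two hydrogens. H8 moves across to the neighbouring carbon: H8-C8 breaks and H8-C4 forms. C8-C4 rises to a double bond. C4 ends up with the chlorine, the former H8 and C8 around it, while C8 keeps its other hydrogen and its chain.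

B: Then the name is all that separates the paths?

A: The name, and what it stands for in the drawn products. In the E-alkene the chlorine and the chain lie on opposite sides of the double bond. In the Z-alkene they lie on the same side. The branched end of the chain is identical in both.

B: That leaves three open questions. Where does each transition state stand along its path? How high is each barrier? Does the side taken by the chlorine show up in the progress of the moving hydrogen?

A: Position first. By bond order is meant the Wiberg bond order in the IAO basis, at B3LYP-D3(BJ)/def2-SVP. In the calculation, the transition state is central in both paths.

B: Now the heights. What barrier does each path have?

A: What follows is electronic energy at ωB97M-V/def2-TZVP on geometries from B3LYP-D3(BJ)/def2-SVP in the gas phase, with each barrier counted from the reactant at its lowest located minimum, wherever nothing else is named. With that settled, the barrier in electronic energy above the reactant at its lowest located minimum at ωB97M-V/def2-TZVP//B3LYP-D3(BJ)/def2-SVP in the gas phase on the E-alkene path, 7.7 kcal/mol, and that on the Z-alkene path, 7.2 kcal/mol, are about the same.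

B: What is the gap between them?

A: The barrier in electronic energy above the reactant at its lowest located minimum at ωB97M-V/def2-TZVP//B3LYP-D3(BJ)/def2-SVP in the gas phase of the Z-alkene path and that of the E-alkene path lie 0.5 kcal/mol apart, which counts as about the same.

B: Does the calculation name a winner?

A: The Z-alkene path and the E-alkene path lie too close to name a winner.

B: Back to the moving hydrogen. On both paths H8 leaves C8 and arrives at C4, and the paths part only in where the chlorine ends up relative to the chain. How far have H8-C8 and H8-C4 come at each transition state, and does that arrangement show in them?

A: Set side by side, the two paths are about the same in the mean share of their change in bond order that the two forming and breaking bonds have made, the share of its change in bond order that H8-C4 has made, the share of its change in bond order that H8-C8 has made and the synchronicity, all at the transition state.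

B: The two products differ in that same arrangement of chlorine and chain. What reaction energies go with them?

A: From the reactant to each alkene, the reaction energy in electronic energy between the reactant and the product, each at its lowest located minimum at ωB97M-V/def2-TZVP//B3LYP-D3(BJ)/def2-SVP in the gas phase on the E-alkene path, -59.3 kcal/mol, and that on the Z-alkene path, -60.0 kcal/mol, are about the same.

B: And the level that produced the geometries: what barriers does it give on its own?

A: There, the barrier in electronic energy above the reactant at its lowest located minimum at B3LYP-D3(BJ)/def2-SVP in the gas phase on the Z-alkene path, 8.2 kcal/mol, is lower than that on the E-alkene path, 9.6 kcal/mol.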